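The ring of atoms in which the bonds change has four members at the saddle point of `C/[N:1]=[CH:9]\N.N/[CH:7]=[CH:5]/O>>C[N:1]1[CH:9](N)[CH:5](O)[CH:7]1N`. This step is classed by the bonds that change in it: a carbon-carbon bond forms, a carbon-nitrogen bond forms, a carbon-carbon double bond becomes a single bond and a carbon-nitrogen double bond becomes a single bond; the other members are steps that start from two molecules, taken from a public data set and computed anew, that share this pattern. Membership goes by the changing bonds and by which of them share an atom, not by what else the molecules bear; the largest member has 10 non-hydrogen atoms. The amidine `C/[N:1]=[CH:9]\N` carries a methyl group on N1, and N1 is doubly bonded to C9, which bears one hydrogen and an amino group. The other molecule, `N/[CH:7]=[CH:5]/O`, is an alkene with a different group at each end of its double bond: C7 bears one hydrogen and an amino group, and C5 bears one hydrogen and a hydroxyl group. The four reacting atoms are thus the two ends of the carbon-nitrogen double bond and the two ends of the carbon-carbon double bond. C9-C5 forms between the carbon of the amidine and the hydroxyl-bearing carbon of the alkene. N1-C7 forms between the doubly bonded nitrogen of the amidine and the amino-bearing carbon of the alkene. C5-C7 drops to a single bond, and C9-N1 drops to a single bond. The product `C[N:1]1[CH:9](N)[CH:5](O)[CH:7]1N` is a saturated ring of four atoms: N1 bears its methyl group, C9 and C7 flank N1 and each bear an amino group and one hydrogen, and C5, across the ring from N1, bears a hydroxyl group and one hydrogen. The two barriers are taken from the separated molecules; one level serves throughout, B3LYP-D3(BJ)/def2-SVP, for geometries and harmonic frequencies too; free energies are for ideal gases at 1 atm each, 298.15 K; in this class two molecules meet at the saddle point. A free energy of activation holds more than the electronic barrier: the changes in zero-point energy and thermal enthalpy, and the entropy change times minus the temperature. This step's barrier is 45.4 kcal/mol in electronic energy and 59.5 kcal/mol in free energy: a correction of +14.1 kcal/mol. +14.2 kcal/mol is the entropy term by itself: where two molecules moved and turned freely, one unit does so at the saddle point, and the rest has become vibration. Counted over 82 of the class's steps, the correction has a median of +13.4 kcal/mol; the middle four fifths reach from +12.1 kcal/mol to +14.4 kcal/mol; the step told here lies inside that range. For a further step of the class: its electronic barrier plus 13.4 kcal/mol, margin 1.3 kcal/mol: enough in at least four of five counted steps. 45.4 kcal/mol plus 13.4 kcal/mol makes 58.8 kcal/mol; computed: 59.5 kcal/mol; the gap, 0.7 kcal/mol, lies inside the margin.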